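`C=[C:2](C)[NH:5][CH:4]=[O:8]`

A ring of four reacting atoms, C2, N5, C4 and O8, stands at the saddle point of this step: `C=[C:2](C)[NH:5][CH:4]=[O:8]>>[H]/[N:5]=[CH:4]/[O:8][C:2](=C)C`. This step is classed by the bonds that change in it: a carbon-oxygen bond forms, a carbon-nitrogen bond breaks, a carbon-nitrogen single bond becomes a double bond and a carbon-oxygen double bond becomes a single bond; the other members are steps that start from one molecule, taken from two public data sets and computed anew, that share this pattern. In the steps of one class the same bonds change and the same ones share an atom; the members have at most 10 non-hydrogen atoms. The reactant is a formamide with an isopropenyl group on its nitrogen. C4 is the formyl carbon: it carries one hydrogen, a double bond to O8 and a single bond to N5. N5 is the amide nitrogen, and besides C4 it carries one hydrogen and C2. C2 is the inner carbon of the isopropenyl group, and its substituents are a methyl group, a methylene end joined by a double bond, and N5. O8, the carbonyl oxygen, is bonded to C4 alone. No atom in either structure carries a formal charge. In the reactant the four atoms make an open chain in the sequence C2, N5, C4, O8, with C2 and O8 as its two ends. The C2-O8 bond forms between these ends and N5-C2 breaks, so the isopropenyl group is bound to oxygen in place of nitrogen. In the same step, N5-C4 rises to a double bond and C4-O8 drops to a single bond. The product is an imidate, isopropenyl formimidate: O8 now bears C2 and C4, and N5 bears a hydrogen and a double bond to C4. In this class one molecule passes through the saddle point; its barriers here are measured from the minimum at the reactant end of the path, at B3LYP-D3(BJ)/def2-SVP, on that level's own geometries and harmonic frequencies, the gas ideal at 1 atm, 298.15 K. From electronic to Gibbs free energy a barrier adds three changes: zero-point energy, thermal enthalpy, and entropy times minus the temperature. This step's barrier is 68.2 kcal/mol in electronic energy and 65.7 kcal/mol in free energy: a correction of -2.5 kcal/mol. In the 111 steps counted for this class the median correction is -2.3 kcal/mol, four in five from -3.1 kcal/mol to -1.1 kcal/mol; this step's correction lies inside that range. With 2.3 kcal/mol taken off, the electronic barrier met the barrier in free energy within 1.2 kcal/mol in at least four of five counted steps; the same serves for a further step of the class. Here: 65.9 kcal/mol with the median correction, 65.7 kcal/mol by the calculation: 0.2 kcal/mol apart, inside the margin.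

How often such an estimate holds was counted on some computed cases of the class; for further cases it may hold less often.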